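On seeing the two structures, the forecaster pictured a cyclic array of reacting atoms. The reaction as drawn is `CO[C:3]([O:7][C@@H:9](c1cccc(F)c1)[CH:2]=[CH2:8])=[CH2:6]>>CO[C:3](=[O:7])[CH2:6][CH2:8]/[CH:2]=[CH:9]\c1cccc(F)c1`. The step drawn here, read from left to right, is a Claisen-type [3,3]-sigmatropic rearrangement of an allyl vinyl or allyl aryl ether, sulfide or amine.

In the reactant, O7 joins C3 to C9. C3 also carries the methoxy group and a double bond to C6, while C9 carries the fluorinated aryl ring and C2, which has a double bond to C8. In the product, the new bond C6-C8 forms and O7-C9 breaks. C3-O7 rises to a double bond, and so does C9-C2. C6-C3 drops to a single bond, and so does C2-C8. The product is thus an open chain in which C3, now a carbonyl carbon beside the methoxy group, is linked through C6 and C8 to the alkene C2 and C9, with the aryl ring at its end.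

The forecaster reasoned that the methoxy group on C3 would push electron density toward C6 and O7. It reasoned that this push would make the carbon-oxygen bond easier to loosen and the new carbon-carbon bond easier to start. The forecaster argued that the boat arrangement would cost energy relative to a chair. The forecaster concluded that a donor-lowered chair barrier plus that boat penalty should give the barrier. The forecaster expected the aryl group on C9 to stabilize positive or radical character during the stretching of O7-C9. It reasoned that the breaking bond should run ahead of the forming bond. It expected O7-C9 to be clearly stretched beyond a normal single bond and C6-C8 to stay long. The forecaster judged that the transition state should still lie roughly midway along the path. It reasoned that the conjugation in the new alkene and the carbonyl on C3 would only be partly developed there.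

The calculation can now speak, and the height of the barrier comes up for discussion ahead of the geometry. For the energies, unless something else is named, barriers are counted from the reactant at its lowest located minimum and given in free energy (low modes after Grimme, 1 atm), in the gas phase, at ωB97M-V/def2-TZVP//B3LYP-D3(BJ)/def2-SVP. The path computed for this step runs through the boat saddle point, though the chair is lower in energy. The barrier in free energy (low modes after Grimme, 1 atm) above the reactant at its lowest located minimum in the gas phase, always with the saddle point and the minima on both sides as optimised at B3LYP-D3(BJ)/def2-SVP, comes to 20.9 kcal/mol at B3LYP-D3(BJ)/def2-SVP, 27.8 kcal/mol at M06-2X/def2-TZVP, 22.9 kcal/mol at PBE0-D3(BJ)/def2-TZVP, 25.7 kcal/mol at ωB97X-D/6-311+G(d,p) and 27.0 kcal/mol at ωB97M-V/def2-TZVP. The blind forecast of 28.5 kcal/mol for the barrier in free energy (low modes after Grimme, 1 atm) above the reactant at its lowest located minimum at ωB97M-V/def2-TZVP//B3LYP-D3(BJ)/def2-SVP in the gas phase was 1.5 kcal/mol too high, which counts as a hit. Beyond the saddle point the path runs on to the product, with a reaction energy of -34.9 kcal/mol at ωB97M-V/def2-TZVP//B3LYP-D3(BJ)/def2-SVP in the gas phase, in free energy (low modes after Grimme, 1 atm), between the reactant and the product, each at its lowest located minimum.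

The geometry of the saddle point comes next, beginning with the carbon-oxygen bond that breaks. The path opens with an O7-C9 distance of 1.45 Å at the reactant end of the path and reaches an O7-C9 distance of 1.89 Å at the transition state. The forecast of 2.05 Å for O7-C9 was 0.16 Å too long. The new carbon-carbon bond closes the path with a C6-C8 distance of 1.55 Å at the product end of the path, and the saddle point has a C6-C8 distance of 2.64 Å at the transition state. The forecast of 2.25 Å for C6-C8 was 0.39 Å too short.

For the remaining question, charges are IAO charges and bond orders are Wiberg bond orders in the IAO basis, at B3LYP-D3(BJ)/def2-SVP. The optimised structure has C6-C8 with a bond order of 0.19 at the transition state and O7-C9 with a bond order of 0.45. The saddle point also has C6-C3 with a bond order of 1.52 and C2-C8 with a bond order of 1.66. Alongside these stand C3-O7 with a bond order of 1.30 and C9-C2 with a bond order of 1.27. On the progress of the bonds that form and break, C6-C8 has covered 19% of the way to its product bond order, while O7-C9 has covered 49% of the way to its product bond order. The two forming and breaking bonds have made 34% of their change in bond order on average. The blind forecast that the transition state would be central does not hold: this is an early transition state.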